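In the cation `CO[C:7](=[CH2:3])[C:5](=[OH+])/[CH:1]=[CH:6]/C`, the two carbons that are to be joined stand at the ends of a chain of five carbons. C3 is a methylene end, double-bonded to C7, and C7 carries the methoxy group. At the other end, C6 carries a methyl group and is double-bonded to C1. Between C7 and C1 lies C5, whose oxygen bears a hydrogen and the formal positive charge. The step as drawn is `CO[C:7](=[CH2:3])[C:5](=[OH+])/[CH:1]=[CH:6]/C>>CO[C+:7]1[CH2:3][C@@H:6](C)[CH:1]=[C:5]1O`.

The step drawn here, read from left to right, is a Nazarov cyclisation.

The product `CO[C+:7]1[CH2:3][C@@H:6](C)[CH:1]=[C:5]1O` holds a five-membered ring. In the drawing, C3-C6 forms and closes that ring, and the formal positive charge now stands on C7, the carbon with the methoxy group. The oxygen on C5 has become a hydroxyl group. C3-C7 drops to a single bond, C1-C6 drops to a single bond, and C5-C1 rises to a double bond.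

This leaves several questions open. How far has the new bond come at the transition state, what has happened along the chain by then, and does either end take up charge on the way? Throughout, by bond order is meant the Wiberg bond order in the IAO basis, by charge the IAO charge, at B3LYP-D3(BJ)/def2-SVP.

The optimised saddle point has a C3-C6 distance of 2.33 Å at the transition state, while the path closes with a C3-C6 distance of 1.54 Å at the product end of the path. Its new bond stands at a bond order of 0.33 for C3-C6 at the transition state, and C3-C6 has covered 30% of the way to its product bond order. Along the chain, the same structure has a bond order of 1.43 for C5-C1, a bond order of 1.43 for C3-C7 and a bond order of 1.37 for C1-C6.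

Now the two ends. The calculation places on the methylene end a charge of -0.23 e on C3 at the reactant end of the path and then a charge of -0.25 e on C3 at the transition state. The carbon with the methyl group has a charge of 0.03 e on C6 at the reactant end of the path and then a charge of 0.02 e on C6 at the transition state. These charges concern those two carbons alone, and the rest of the cation remains outside this comparison.

Where does the saddle point lie between the open chain and the ring? The transition state is early. Is the path divided? The path runs in one stage.

That leaves the energies, and unless something else is named, an energy here is an electronic energy at ωB97M-V/def2-TZVP on geometries from B3LYP-D3(BJ)/def2-SVP in the gas phase, and a barrier is counted from the reactant at its lowest located minimum. How high is the climb? The calculation arrives at a barrier in electronic energy above the reactant at its lowest located minimum at ωB97M-V/def2-TZVP//B3LYP-D3(BJ)/def2-SVP in the gas phase that comes to 22.6 kcal/mol. Where does the step end? For the ring against the open chain, the computed result is a reaction energy in electronic energy between the separate, relaxed molecules of the two sides at ωB97M-V/def2-TZVP//B3LYP-D3(BJ)/def2-SVP in the gas phase that comes to -13.8 kcal/mol.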